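Two bonds have to break in `O=[S:8]1(=O)[CH2:2][CH:1]=[CH:5][CH:6]=[C:10](c2ccco2)[CH2:3]1>>O=[S:8]=O.c1coc([C:10](/[CH:6]=[CH:5]\[CH:1]=[CH2:2])=[CH2:3])c1`: C2-S8 and C3-S8. No new bond joins atoms that stand apart on the left.

As drawn, from left to right, this step is a cheletropic loss of sulfur dioxide from a 2,7-dihydrothiepine 1,1-dioxide to a hexa-1,3,5-triene whose middle double bond is cis along the chain.

Which atoms take part? On the left, S8, C2, C1, C5, C6, C10 and C3 make up a ring of seven atoms, S8 carries its two oxygens, and C10 carries the furan ring. Once both bonds to S8 are gone, the sulfur leaves with its oxygens as `O=S=O`, and the carbon chain that stays behind is `[CH2:2]=[CH:1]/[CH:5]=[CH:6]\[C:10](=[CH2:3])c1ccco1`, with the furan ring still on C10.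

What becomes of the carbon skeleton? C1-C5 and C6-C10 are drawn double on the left, and each drops to a single bond. C2-C1, C5-C6 and C10-C3 are drawn single on the left, and each rises to a double bond. The two carbons that lose the sulfur, C2 and C3, end as the methylene ends of the chain.

Where do the structures come from? The saddle point and the minima on both sides were optimised at B3LYP-D3(BJ)/def2-SVP, and every other level named below is a single point on those structures. How high is the barrier at each of these levels, and what is the energy of the reaction at each? Those two questions stay open until the numbers arrive.

Throughout, unless something else is named, an energy here is an electronic energy at B3LYP-D3(BJ)/def2-SVP in the gas phase, and a barrier is counted from the reactant at its lowest located minimum. The level of the geometry itself gives a 19.6 kcal/mol barrier in electronic energy above the reactant at its lowest located minimum at B3LYP-D3(BJ)/def2-SVP in the gas phase.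

What do the single points give? Two of them share their basis set with the geometry's level. One of this pair gives a 27.7 kcal/mol barrier in electronic energy above the reactant at its lowest located minimum at PBE0-D3(BJ)/def2-SVP//B3LYP-D3(BJ)/def2-SVP in the gas phase. The other gives a 29.9 kcal/mol barrier in electronic energy above the reactant at its lowest located minimum at ωB97X-D/def2-SVP//B3LYP-D3(BJ)/def2-SVP in the gas phase. The same name with a different basis set gives a 30.6 kcal/mol barrier in electronic energy above the reactant at its lowest located minimum at ωB97X-D/6-311+G(d,p)//B3LYP-D3(BJ)/def2-SVP in the gas phase. One further name comes with two basis sets of its own. The first of these levels yields a 31.7 kcal/mol barrier in electronic energy above the reactant at its lowest located minimum at M06-2X/6-31G(d)//B3LYP-D3(BJ)/def2-SVP in the gas phase, and the second yields a 34.2 kcal/mol barrier in electronic energy above the reactant at its lowest located minimum at M06-2X/def2-TZVP//B3LYP-D3(BJ)/def2-SVP in the gas phase.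

What lies between the two sides, once sulfur dioxide and the triene stand apart? The geometry's level returns a reaction energy of 17.0 kcal/mol in electronic energy between the separate, relaxed molecules of the two sides at B3LYP-D3(BJ)/def2-SVP in the gas phase. The single points, in the same sequence, start with a reaction energy of 27.9 kcal/mol in electronic energy between the separate, relaxed molecules of the two sides at PBE0-D3(BJ)/def2-SVP//B3LYP-D3(BJ)/def2-SVP in the gas phase and a reaction energy of 19.4 kcal/mol in electronic energy between the separate, relaxed molecules of the two sides at ωB97X-D/def2-SVP//B3LYP-D3(BJ)/def2-SVP in the gas phase. Next comes a reaction energy of 18.6 kcal/mol in electronic energy between the separate, relaxed molecules of the two sides at ωB97X-D/6-311+G(d,p)//B3LYP-D3(BJ)/def2-SVP in the gas phase. The remaining pair consists of a reaction energy of 23.1 kcal/mol in electronic energy between the separate, relaxed molecules of the two sides at M06-2X/6-31G(d)//B3LYP-D3(BJ)/def2-SVP in the gas phase and a reaction energy of 23.5 kcal/mol in electronic energy between the separate, relaxed molecules of the two sides at M06-2X/def2-TZVP//B3LYP-D3(BJ)/def2-SVP in the gas phase.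

How far does each barrier lie from the one at the geometry's level? The sequence of levels stays as it was.

Going from B3LYP-D3(BJ)/def2-SVP to PBE0-D3(BJ)/def2-SVP//B3LYP-D3(BJ)/def2-SVP, in electronic energy in the gas phase, raises the barrier, counted from the reactant at its lowest located minimum, by 8.1 kcal/mol.

Next, going from B3LYP-D3(BJ)/def2-SVP to ωB97X-D/def2-SVP//B3LYP-D3(BJ)/def2-SVP, in electronic energy in the gas phase, raises the barrier, counted from the reactant at its lowest located minimum, by 10.3 kcal/mol.

With the other basis set under that name, going from B3LYP-D3(BJ)/def2-SVP to ωB97X-D/6-311+G(d,p)//B3LYP-D3(BJ)/def2-SVP, in electronic energy in the gas phase, raises the barrier, counted from the reactant at its lowest located minimum, by 11.0 kcal/mol.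

For the remaining pair, going from B3LYP-D3(BJ)/def2-SVP to M06-2X/6-31G(d)//B3LYP-D3(BJ)/def2-SVP, in electronic energy in the gas phase, raises the barrier, counted from the reactant at its lowest located minimum, by 12.1 kcal/mol.

Finally, going from B3LYP-D3(BJ)/def2-SVP to M06-2X/def2-TZVP//B3LYP-D3(BJ)/def2-SVP, in electronic energy in the gas phase, raises the barrier, counted from the reactant at its lowest located minimum, by 14.6 kcal/mol.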